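A student asks: where on the path of this reaction does the transition state lie, and how high does it stand?

Good question, and we can begin with the drawing alone: `CC[N+:1](=[CH2:5])[O-:3].CC[C:6](C)=[CH2:8]>>CC[N:1]1[CH2:5][CH2:8][C@:6](C)(CC)[O:3]1`.

Take the left partner, `CC[N+:1](=[CH2:5])[O-:3]`. Nitrogen N1 carries an ethyl group, a double bond to the methylene carbon C5 and a single bond to the oxygen O3. N1 is drawn with a plus sign and O3 with a minus sign. Now the right partner, `CC[C:6](C)=[CH2:8]`. Its double bond joins C6 to the methylene end C8, and C6 carries a methyl group and an ethyl group. Read the reacting atoms side by side: C5 and C8 carry two hydrogens each, C6 holds two carbon groups, and N1 holds one.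

Next, compare the two sides of the arrow. Two bonds form: C5-C8 and O3-C6. C5-N1 drops to a single bond, and C8-C6 drops to a single bond. The product, `CC[N:1]1[CH2:5][CH2:8][C@:6](C)(CC)[O:3]1`, is a five-membered ring, and that ring runs N1, C5, C8, C6, O3 and back to N1. The ethyl group stays on N1, and the methyl and ethyl groups stay on C6.

As drawn, from left to right, this step is a 1,3-dipolar cycloaddition of a nitrone to an alkene.

To follow this along the path, we need two conventions. Unless something else is named, barriers are counted from the complex of the two partners and given in electronic energy, in the gas phase, at B3LYP-D3(BJ)/def2-SVP. The bond orders are of Wiberg's kind, in the IAO basis.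

Keep your eye on C5-C8 and O3-C6. 3% of the way along the stretch of the path in which the bonds change, the electronic energy at B3LYP-D3(BJ)/def2-SVP in the gas phase lies 6.3 kcal/mol above the complex of the two partners; C5-C8 measures 2.76 Å (bond order 0.06), O3-C6 measures 2.58 Å (0.05).

Now to your question. Where does the transition state lie? 46% of the stretch of the path in which the bonds change lies before the transition state. How far have the bond changes come at that point? Judged by how far the bond changes have come at the transition state, 36% on average (under 40% early, over 60% late), the transition state is early; the per cent of the stretch says where it lies on the way, which is another measure. And how high does it stand? The calculation gives a barrier that comes to 14.5 kcal/mol in electronic energy above the complex of the two partners at B3LYP-D3(BJ)/def2-SVP in the gas phase. Beside it stands a barrier that comes to 18.3 kcal/mol in electronic energy above the complex of the two partners at ωB97M-V/def2-TZVP//B3LYP-D3(BJ)/def2-SVP in the gas phase.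

Along the path the bonds change in one stage.

Go back to C5-C8 and O3-C6 once more. 76% of the way along the stretch of the path in which the bonds change, the electronic energy at B3LYP-D3(BJ)/def2-SVP in the gas phase lies 0.1 kcal/mol above the complex of the two partners; C5-C8 measures 1.76 Å (bond order 0.84), O3-C6 measures 1.92 Å (0.61). At 76% of that stretch the path is not yet at its end: the energy there lies 24.8 kcal/mol above the minimum at the product end of the path. The step as a whole carries a reaction energy of -24.7 kcal/mol in electronic energy between the minima at the two ends of the path at B3LYP-D3(BJ)/def2-SVP in the gas phase.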